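`C[BH-:3](C)[O+:9]=[CH:7]CC(F)F`

Two methyl groups and the hydrogen H3 sit on the boron atom B3, and O9 joins B3 to C7, in the reaction `C[BH-:3](C)[O+:9]=[CH:7]CC(F)F>>C[B:3](C)[O:9][CH2:7]CC(F)F`. As drawn, from left to right, this step is a hydride shift from boron to carbon in the Lewis adduct of a borane and a carbonyl compound. The reactant `C[BH-:3](C)[O+:9]=[CH:7]CC(F)F` is one neutral molecule with two formal charges: B3 carries the negative charge, with four bonds around it, and O9 carries the positive charge, with a single bond to B3 and a double bond to C7. Split at B3-O9, it consists of dimethylborane and a three-carbon aldehyde whose carbonyl carbon is C7. C7 bears one hydrogen and a methylene group, and that methylene group carries the terminal carbon, which holds two fluorine atoms and one hydrogen. The fluorine atoms stand on neither reacting atom nor on any atom bonded to one. The reacting atoms are bonded in the sequence B3, O9, C7, and H3 starts on B3 and ends on C7. The C7-H3 bond forms and the B3-H3 bond breaks. C7-O9 drops to a single bond. B3-O9 is drawn as a single bond on both sides. Neither structure as drawn contains a ring, and the methyl groups, the methylene group and the difluoromethyl end appear unchanged on both sides. The product `C[B:3](C)[O:9][CH2:7]CC(F)F` has no formal charges. New in it is the C7-H3 bond: C7 now bears two hydrogens, O9 and the methylene group, B3 bears two methyl groups and O9 and has three bonds, and O9 has two bonds, one to B3 and one to C7. Both barriers are electronic energies in the gas phase, counted from the reactant at its lowest located minimum, on geometries from B3LYP-D3(BJ)/def2-SVP. -0.8 kcal/mol: by so much this step's barrier moves from B3LYP-D3(BJ)/def2-SVP, 11.8 kcal/mol, to B3LYP-D3(BJ)/def2-TZVP, 11.0 kcal/mol. The 120 steps of its class computed alike show -0.8 kcal/mol in the median for that change, eight of ten between -1.4 kcal/mol and -0.3 kcal/mol: this step lies inside that span. Add the class's median to a barrier at B3LYP-D3(BJ)/def2-SVP: in eight of ten or more of these steps the sum lay within 0.6 kcal/mol of the barrier at B3LYP-D3(BJ)/def2-TZVP; on a next step of the class allow for as much. For this step the sum is 11.0 kcal/mol and the barrier at B3LYP-D3(BJ)/def2-TZVP 11.0 kcal/mol: 0.0 kcal/mol apart, within the allowance; with nothing added the two barriers lie 0.8 kcal/mol apart; this step is itself among the 120 steps counted.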